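Start with the ring of atoms in which the bonds change, and take it from the reaction as drawn: `COC(=O)[CH:2]=[N+:9]=[N-:8].COC(OC)[C:4]#[CH:3]>>COC(=O)[C@@H:2]1[N:9]=[N:8][C:4](C(OC)OC)=[CH:3]1`. At the saddle point C2, N9, N8, C4 and C3 make up a ring of five atoms. As drawn, from left to right, this step is a 1,3-dipolar cycloaddition of a diazo compound to an alkyne.

What does each atom carry? C2 bears the ester group and one hydrogen, and N8 is the end nitrogen of the diazo unit. On the other molecule, C3 is the terminal carbon with its hydrogen, and C4 bears the dimethoxymethyl group. Which bonds are new? C2-C3 forms and N8-C4 forms, so the product has a five-membered ring. Which drawn bonds change? C2-N9 drops to a single bond, and C3-C4 drops to a double bond. At the saddle point the carbonyl group on C2 is s-trans: its oxygen lies on the side of its bond to C2 away from the double bond C2-N9.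

The saddle point and the minima on both sides were optimised at B3LYP-D3(BJ)/def2-SVP, and every other level here is a single point on those structures. So how high is the barrier at the geometry's own level? What does M06-2X/def2-TZVP give, and what does PBE0-D3(BJ)/def2-SVP give? And how far does each stand from the geometry's own level?

A word on the energies: unless something else is named, an energy here is an electronic energy at B3LYP-D3(BJ)/def2-SVP in the gas phase and a barrier is counted from the separated molecules. Taking the optimised structures as they stand, the calculation gives a 13.8 kcal/mol barrier at B3LYP-D3(BJ)/def2-SVP in the gas phase, in electronic energy, above the separated molecules. Turn to the first single point and you have a 19.4 kcal/mol barrier at M06-2X/def2-TZVP//B3LYP-D3(BJ)/def2-SVP in the gas phase, in electronic energy, above the separated molecules. The second single point yields a 12.9 kcal/mol barrier at PBE0-D3(BJ)/def2-SVP//B3LYP-D3(BJ)/def2-SVP in the gas phase, in electronic energy, above the separated molecules.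

Now the far end of the path: where does the product stand against the two reactants? For the whole step, the optimised structures come with a -46.9 kcal/mol reaction energy at B3LYP-D3(BJ)/def2-SVP in the gas phase, in electronic energy, between the separate, relaxed molecules of the two sides. The first single point brings a -43.8 kcal/mol reaction energy at M06-2X/def2-TZVP//B3LYP-D3(BJ)/def2-SVP in the gas phase, in electronic energy, between the separate, relaxed molecules of the two sides. The second brings a -55.4 kcal/mol reaction energy at PBE0-D3(BJ)/def2-SVP//B3LYP-D3(BJ)/def2-SVP in the gas phase, in electronic energy, between the separate, relaxed molecules of the two sides.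

Back to the barrier, then, and you take the single points in the same order. For the first of them, going from B3LYP-D3(BJ)/def2-SVP to M06-2X/def2-TZVP//B3LYP-D3(BJ)/def2-SVP, in electronic energy in the gas phase, raises the barrier, counted from the separated molecules, by 5.6 kcal/mol. And the second? Going from B3LYP-D3(BJ)/def2-SVP to PBE0-D3(BJ)/def2-SVP//B3LYP-D3(BJ)/def2-SVP, in electronic energy in the gas phase, moves the barrier, counted from the separated molecules, by 0.9 kcal/mol: the two values count as about the same.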